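Two bonds change in `CN1CC[N:5](CCCOc2ccc(/C=C/c3cc(=O)c(O)cn3C)cc2)CC1.C[CH2:8][Br:3]>>CN1CC[N+:5](CCCOc2ccc(/C=C/c3cc(=O)c(O)cn3C)cc2)([CH2:8]C)CC1.[Br-:3]`: N5-C8 forms and C8-Br3 breaks. As drawn, from left to right, this step is a displacement of halide from an alkyl halide by a tertiary amine. The substrate holds a six-membered ring with two nitrogen atoms, one bearing a methyl group and the other a three-carbon chain joined through oxygen to a benzene ring. N5 is the nitrogen with that chain, and C8 is the methylene carbon of the bromoethane, the carbon bonded to Br3. In the product N5 bears four carbon substituents and a formal positive charge, and Br3 stands alone as bromide. The remainder of the substrate, with its alkene and its ring carbonyl, is drawn the same on both sides. Two questions are open. How high is the barrier of this step? And how does that height depend on the kind of energy in which it is quoted? To answer with numbers, here the level is OrbMol v2 in the gas phase, energies are told in electronic energy and a barrier is measured from the separated molecules, save where something else is named. OrbMol v2 is a neural network potential trained on ωB97M-V/def2-TZVPD energies and forces; only one starting conformer was followed. The calculation finds for this step a barrier of 25.3 kcal/mol in electronic energy. Free energy comes next, with its low modes treated after Grimme. In that treatment each vibration's entropy lies between that of a harmonic oscillator and that of a free rotor, the softer the vibration the closer to the rotor, while zero-point energy and enthalpy stay harmonic. The same saddle point then carries a barrier of 40.2 kcal/mol in free energy (low modes after Grimme, 1 atm). Going from electronic energy to free energy (low modes after Grimme, 1 atm) raises the barrier by 14.9 kcal/mol. A change of standard state gives a further number for the same saddle point, a barrier of 38.3 kcal/mol in free energy (low modes after Grimme, 1 M). Going from electronic energy to free energy (low modes after Grimme, 1 M) raises the barrier by 13.0 kcal/mol.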